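`Cl[C:4]1=[CH:5]C[CH:8]=[CH:6]1.C1CC([CH:2]=[O:3])C1`

The bonds to make are C8-C2 and C5-O3, and the drawing shows where they go: `Cl[C:4]1=[CH:5]C[CH:8]=[CH:6]1.C1CC([CH:2]=[O:3])C1>>Cl[C:4]1=[CH:6][C@@H:8]2C[C@H:5]1[O:3][C@@H:2]2C1CCC1`. One partner is `Cl[C:4]1=[CH:5]C[CH:8]=[CH:6]1`, a ring of five carbons with two double bonds and a chlorine on C4. The other is `[O:3]=[CH:2]C1CCC1`, an aldehyde carrying a cyclobutyl group on C2. Ring carbon C8 joins the aldehyde carbon C2, and ring carbon C5 joins the aldehyde oxygen O3. The step drawn here, read from left to right, is a hetero-Diels-Alder reaction of a diene with a heterodienophile. Nothing in the drawing comes apart completely, but the bookkeeping still has to be done: C2-O3 drops to a single bond, C4-C5 drops to a single bond, C8-C6 drops to a single bond, and C6-C4 rises to a double bond. The chlorine stays on C4, the cyclobutyl group stays on C2, and the ring's methylene carbon ends up bridging C5 and C8 in the product `ClC1=C[C@@H]2C[C@H]1O[C@@H]2C1CCC1`.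

The geometry work was done at B3LYP-D3(BJ)/def2-SVP: the saddle point and the minima on both sides were optimised there, and every other level is a single point on those geometries. At that saddle point the reacting atoms form a ring of six atoms, and its shape is endo. Two things are open for anyone planning around this step. How high is the barrier to making C8-C2 and C5-O3? And how far does that number differ when the geometries stay put and only the level changes? The setting, unless another is named: electronic energy, B3LYP-D3(BJ)/def2-SVP, the gas phase, with a barrier measured from the separated molecules.

Take the differences ahead of the barriers themselves. From B3LYP-D3(BJ)/def2-SVP to B3LYP/6-31G(d)//B3LYP-D3(BJ)/def2-SVP the barrier, counted from the separated molecules, rises by 7.2 kcal/mol; both barriers are in electronic energy in the gas phase. For the level that keeps that same basis set, from B3LYP-D3(BJ)/def2-SVP to B3LYP-D3(BJ)/6-31G(d)//B3LYP-D3(BJ)/def2-SVP the barrier, counted from the separated molecules, moves by 0.8 kcal/mol: the two values count as about the same; both barriers are in electronic energy in the gas phase. The last level brings in another functional and another basis set, and from B3LYP-D3(BJ)/def2-SVP to ωB97M-V/def2-TZVP//B3LYP-D3(BJ)/def2-SVP the barrier, counted from the separated molecules, rises by 3.4 kcal/mol; both barriers are in electronic energy in the gas phase.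

Now the heights, in the same order of levels. The geometry's own level comes first, with a 17.5 kcal/mol barrier above the separated molecules, in electronic energy at B3LYP-D3(BJ)/def2-SVP in the gas phase. The next level in line carries a 24.7 kcal/mol barrier above the separated molecules, in electronic energy at B3LYP/6-31G(d)//B3LYP-D3(BJ)/def2-SVP in the gas phase. Then comes a 16.7 kcal/mol barrier above the separated molecules, in electronic energy at B3LYP-D3(BJ)/6-31G(d)//B3LYP-D3(BJ)/def2-SVP in the gas phase. Last stands a 20.9 kcal/mol barrier above the separated molecules, in electronic energy at ωB97M-V/def2-TZVP//B3LYP-D3(BJ)/def2-SVP in the gas phase.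

What about the far end of the path, where the product lies against the starting materials? The calculation arrives at a reaction energy that comes to -11.2 kcal/mol between the separate, relaxed molecules of the two sides, in electronic energy at B3LYP-D3(BJ)/def2-SVP in the gas phase. The single points on the same minima start with a reaction energy that comes to -2.5 kcal/mol between the separate, relaxed molecules of the two sides, in electronic energy at B3LYP/6-31G(d)//B3LYP-D3(BJ)/def2-SVP in the gas phase. Next stands a reaction energy that comes to -11.2 kcal/mol between the separate, relaxed molecules of the two sides, in electronic energy at B3LYP-D3(BJ)/6-31G(d)//B3LYP-D3(BJ)/def2-SVP in the gas phase. The final level has a reaction energy that comes to -12.4 kcal/mol between the separate, relaxed molecules of the two sides, in electronic energy at ωB97M-V/def2-TZVP//B3LYP-D3(BJ)/def2-SVP in the gas phase.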